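`N(C(=O)C)(c1[c:8]c(Nc2cc(n3c(c(C#N)cn3)n2)NC2CC2)ncc1C)C[CH:1]=[CH2:6]`

What does it cost the radical carbon C8 to bond to C1 of its own allyl group? The step as drawn reads `N(C(=O)C)(c1[c:8]c(Nc2cc(n3c(c(C#N)cn3)n2)NC2CC2)ncc1C)C[CH:1]=[CH2:6]>>n1c(Nc2ncc(C)c3N(C(C)=O)C[C@H:1]([CH2:6])[c:8]32)cc(n2ncc(C#N)c21)NC1CC1`. The drawing shows a five-membered ring closure by an aryl radical on an allyl group. In the reactant, C8 is a carbon of a pyridine ring and carries the unpaired electron. One ring neighbour of C8 bears an amino nitrogen joined to a fused ring system with cyano and cyclopropylamino groups. The other ring neighbour bears the acetylated nitrogen, and that nitrogen holds the allyl group. A methylene carbon joins this nitrogen to C1, the inner alkene carbon, and C6 is the terminal one. One bond forms, C1-C8, and C6-C1 drops to a single bond; as drawn, no bond breaks. In the product, C1 is a ring member bearing C6, and C6 is a methylene carbon with the unpaired electron. How long is the forming C1-C8 bond at the saddle point, and how far has the C6-C1 distance moved from that of the double bond? The calculation places the reacting atoms at a C1-C8 distance of 2.28 Å at the saddle point, with C6-C1 of length 1.35 Å at the saddle point. The optimised reactant has C6-C1 of length 1.32 Å at the path's reactant end. The optimised product has C6-C1 measuring 1.48 Å at the product end, with a C1-C8 distance of 1.53 Å at the product end of the path. What is the barrier, and what energy separates reactant and product? Throughout, the scale is gas-phase electronic energy, from the reactant-side minimum. Behind both energies and geometries stands a neural network potential named OrbMol v2. The calculation gives the step a barrier that comes to 6.3 kcal/mol. Beside it stands a -28.5 kcal/mol reaction energy between the minima at either end. The barrier belongs to a single starting conformer. The potential was fitted to ωB97M-V in def2-TZVPD.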